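Which bonds have to be made and broken in `CC(C)[C:6](=[O:1])[N-:7][N+:4]#[C:5]c1ccccc1>>CC(C)[c:6]1[o:1][c:5](-c2ccccc2)[n:4][n:7]1`, and what does its barrier come to in two kinds of calculation?

The one bond to make is C5-O1, and the bonds that change order are C6-O1, N7-C6 and C5-N4. The step drawn here, read from left to right, is a ring closure of an N-acyl nitrile imine to a 1,3,4-oxadiazole.

Read the reactant along its chain. An isopropyl group stands on the carbonyl carbon C6, whose double bond goes to O1. C6 also bears N7, which carries the formal negative charge. N7 is bonded to N4, which carries the formal positive charge, and N4 is joined by a triple bond to C5. C5 bears a phenyl group. The molecule as a whole is neutral, and its two formal charges sit on neighbouring nitrogens.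

O1 and C5 are the two ends of a chain of five atoms: O1, C6, N7, N4, C5. The step joins those ends, and C5-O1 forms between them. C6-O1 drops to a single bond, N7-C6 rises to a double bond, and the triple bond C5-N4 drops to a double bond. The nitrogen-nitrogen bond is drawn single on both sides. No atom enters or leaves, and no hydrogen moves, so reactant and product are isomers.

The product holds a new five-membered ring, closed by the C5-O1 bond, with O1 now between C5 and C6 and both formal charges gone; C6 bears the isopropyl group and C5 the phenyl group.

Both barriers are electronic energies in the gas phase, counted from the reactant at its lowest located minimum, on geometries from B3LYP-D3(BJ)/def2-SVP. From B3LYP-D3(BJ)/def2-SVP to ωB97M-V/def2-TZVP this step's barrier goes from 6.8 kcal/mol to 5.4 kcal/mol: by -1.4 kcal/mol. The 97 steps of its class computed alike show -1.6 kcal/mol in the median for that change, eight of ten between -2.3 kcal/mol and -1.4 kcal/mol: this step lies at the upper edge of that span. For a next step of this class computed alike: add the class's median to the barrier at B3LYP-D3(BJ)/def2-SVP and allow for 0.7 kcal/mol: in eight of ten or more of these steps the sum lay that near the barrier at ωB97M-V/def2-TZVP. For this step the sum is 5.2 kcal/mol and the barrier at ωB97M-V/def2-TZVP 5.4 kcal/mol: 0.2 kcal/mol apart, within the allowance; without the median added the miss is 1.4 kcal/mol; this step is itself among the 97 steps counted.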